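In `Br[C:3]([CH:7]=[CH2:8])=[CH2:6].N#Cc1ccc(C[CH:2]=[O:9])cc1>>N#Cc1ccc(C[C@H:2]2[CH2:8][CH:7]=[C:3](Br)[CH2:6][O:9]2)cc1` the diene reacts at its two methylene ends, C6 and C8. C6 is bonded to C3, and C3 carries the bromine. C8 is bonded to C7, which carries a hydrogen. The other molecule reacts at its aldehyde group, C2 and O9. C2 carries a hydrogen and a methylene group, and that methylene links to a benzene ring with a cyano group in the para position.

Which bonds change as drawn? C8-C2 forms and C6-O9 forms, and these two new bonds close a six-membered ring with O9 in it. C2-O9 drops to a single bond. C8-C7 and C3-C6 drop to single bonds, and C7-C3 rises to a double bond, so the bromine ends up on a doubly bonded ring carbon. The step drawn here, read from left to right, is a hetero-Diels-Alder reaction of a diene with a heterodienophile.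

How high does the saddle point of this step lie, and what does "the barrier" mean when one saddle point can be quoted as several numbers? Unless something else is named, an energy here is an electronic energy at ωB97M-V/def2-TZVP on geometries from B3LYP-D3(BJ)/def2-SVP in the gas phase and a barrier is counted from the separated molecules. On that footing the calculation finds a 25.5 kcal/mol barrier at ωB97M-V/def2-TZVP//B3LYP-D3(BJ)/def2-SVP in the gas phase, in electronic energy, above the separated molecules.

What becomes of that figure when the kind of energy changes? The first correction brings a 27.8 kcal/mol barrier at ωB97M-V/def2-TZVP//B3LYP-D3(BJ)/def2-SVP in the gas phase, in electronic energy with zero-point energy, above the separated molecules. Next comes a 26.8 kcal/mol barrier at ωB97M-V/def2-TZVP//B3LYP-D3(BJ)/def2-SVP in the gas phase, in enthalpy, above the separated molecules. The step to free energy brings a 41.5 kcal/mol barrier at ωB97M-V/def2-TZVP//B3LYP-D3(BJ)/def2-SVP in the gas phase, in free energy (harmonic, 1 atm), above the separated molecules. The low modes get their own treatment in a 42.5 kcal/mol barrier at ωB97M-V/def2-TZVP//B3LYP-D3(BJ)/def2-SVP in the gas phase, in free energy (low modes after Grimme, 1 atm), above the separated molecules.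

Which reference state goes with a free energy? The standard state of a free energy names the reference condition of every species, a fixed pressure for a gas and a fixed concentration for a dissolved substance. The harmonic treatment on the molar footing gives a 39.6 kcal/mol barrier at ωB97M-V/def2-TZVP//B3LYP-D3(BJ)/def2-SVP in the gas phase, in free energy (harmonic, 1 M), above the separated molecules. The low-mode treatment on that footing gives a 40.6 kcal/mol barrier at ωB97M-V/def2-TZVP//B3LYP-D3(BJ)/def2-SVP in the gas phase, in free energy (low modes after Grimme, 1 M), above the separated molecules.

What do other levels of theory make of the same geometries? With the saddle point and the minima on both sides kept as optimised at B3LYP-D3(BJ)/def2-SVP, the barrier in electronic energy above the separated molecules in the gas phase comes to 19.4 kcal/mol at B3LYP-D3(BJ)/def2-SVP, 17.7 kcal/mol at PBE0-D3(BJ)/def2-SVP, 22.8 kcal/mol at ωB97X-D/def2-SVP and 25.5 kcal/mol at ωB97M-V/def2-TZVP. Set against the level that made the geometries, going from B3LYP-D3(BJ)/def2-SVP to PBE0-D3(BJ)/def2-SVP//B3LYP-D3(BJ)/def2-SVP, in electronic energy in the gas phase, lowers the barrier, counted from the separated molecules, by 1.7 kcal/mol. On the same comparison, going from B3LYP-D3(BJ)/def2-SVP to ωB97X-D/def2-SVP//B3LYP-D3(BJ)/def2-SVP, in electronic energy in the gas phase, raises the barrier, counted from the separated molecules, by 3.4 kcal/mol.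

What happens when a continuum surrounds the molecules? In the first model, going from the gas phase to a conductor-like polarizable continuum model of acetonitrile at B3LYP-D3(BJ)/def2-SVP, in electronic energy, raises the barrier, counted from the separated molecules, by 2.4 kcal/mol. Next, going from the gas phase to the SMD (solvation model based on density) continuum model of acetonitrile at B3LYP-D3(BJ)/def2-SVP, in electronic energy, raises the barrier, counted from the separated molecules, by 1.8 kcal/mol. Finally, going from the gas phase to a conductor-like polarizable continuum model of toluene at B3LYP-D3(BJ)/def2-SVP, in electronic energy, raises the barrier, counted from the separated molecules, by 1.3 kcal/mol.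

Where does the step lead, once the ring has closed? The step has a reaction energy of -26.6 kcal/mol at B3LYP-D3(BJ)/def2-SVP in the gas phase, in electronic energy, between the minima at the two ends of the path. The path shows a reaction energy of -27.8 kcal/mol at ωB97M-V/def2-TZVP//B3LYP-D3(BJ)/def2-SVP in the gas phase, in electronic energy, between the minima at the two ends of the path. The path computed for this step runs through the exo saddle point, though the endo one is lower in energy.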